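`C1[O:1][C@H:6]1[CH2:7][CH:8]=[O:4]`

Three bonds are at stake as drawn: O4-H6 forms, C6-H6 breaks, and C7-C6 breaks. A sceptic wants to see this in the structures before trusting any energy. The reactant `C1[O:1][C@H:6]1[CH2:7][CH:8]=[O:4]` carries an epoxide ring whose carbon C6 holds both the hydrogen H6 and the methylene carbon C7; C7 is joined to the aldehyde carbon C8, and C8 bears O4. The whole change is `C1[O:1][C@H:6]1[CH2:7][CH:8]=[O:4]>>C1[O+:1]=[C-:6]1.[OH:4][CH:8]=[CH2:7]`. H6 leaves C6 and ends on O4, and C7 lets go of C6, so the molecule falls into two fragments. One is `[CH2:7]=[CH:8][OH:4]`, in which C8-C7 rises to a double bond while O4-C8 drops to a single bond. The other is the three-membered ring `[C-:6]1=[O+:1]C1`, drawn with a positive formal charge on O1 and a negative one on C6, and there C6-O1 rises to a double bond. At the saddle point the reacting atoms form a ring of five atoms.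

What has to be known next? How high is the climb to that saddle point, what does the fragmentation cost from end to end, and how much does either number move when the level changes? Before any energy the convention must be fixed: the level is B3LYP-D3(BJ)/def2-SVP in the gas phase and the energies are given in electronic energy, unless something else is named; a barrier is counted from the minimum at the reactant end of the path.

On the geometry's own terms the calculation gives a barrier of 72.0 kcal/mol in electronic energy above the minimum at the reactant end of the path at B3LYP-D3(BJ)/def2-SVP in the gas phase. Between the ends of the path it gives a reaction energy of 65.3 kcal/mol in electronic energy between the minima at the two ends of the path at B3LYP-D3(BJ)/def2-SVP in the gas phase.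

What remains if the same functional is taken bare of its dispersion term? The calculation then gives a barrier of 72.4 kcal/mol in electronic energy above the minimum at the reactant end of the path at B3LYP/def2-SVP//B3LYP-D3(BJ)/def2-SVP in the gas phase. For the two ends it gives a reaction energy of 64.4 kcal/mol in electronic energy between the minima at the two ends of the path at B3LYP/def2-SVP//B3LYP-D3(BJ)/def2-SVP in the gas phase. As for the term itself, at B3LYP-D3(BJ)/def2-SVP, in electronic energy, the D3(BJ) dispersion term moves the barrier, counted from the minimum at the reactant end of the path, by 0.4 kcal/mol, which counts as about the same.

And what of another functional with another basis set, applied to the same stationary points? Here the calculation gives a barrier of 75.1 kcal/mol in electronic energy above the minimum at the reactant end of the path at ωB97M-V/def2-TZVP//B3LYP-D3(BJ)/def2-SVP in the gas phase. For the ends it gives a reaction energy of 63.0 kcal/mol in electronic energy between the minima at the two ends of the path at ωB97M-V/def2-TZVP//B3LYP-D3(BJ)/def2-SVP in the gas phase. How large is the shift of the barrier against the starting level? According to the calculation, going from B3LYP-D3(BJ)/def2-SVP to ωB97M-V/def2-TZVP//B3LYP-D3(BJ)/def2-SVP, in electronic energy in the gas phase, raises the barrier, counted from the minimum at the reactant end of the path, by 3.0 kcal/mol.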